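Look at the groups on the reacting atoms, as drawn in `COC[S@:2]([CH2:9][C:4](C)=[CH2:8])=[N:3]C(C)=O>>COC[S:2][N:3](C(C)=O)[CH2:8][C:4](C)=[CH2:9]`. As drawn, from left to right, this step is a [2,3] rearrangement of an allyl sulfilimine to an N-allyl sulfenamide.

What do you see on the left? S2 carries a methoxymethyl group and the methylene carbon C9, and it has a double bond to N3. S2 is drawn with a defined configuration. N3 bears an acetyl group. From C9 you reach C4, which holds a methyl group and a double bond to the methylene end C8. Both C9 and C8 carry two hydrogens, and the methyl group stands on the middle carbon of the three.

And on the right? Here N3 has three neighbours: S2, the acetyl carbon and C8. S2 has two: N3 and the methoxymethyl carbon. The product carries no stereo mark at S2.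

Which bonds are new, and which are gone? C8-N3 forms and C9-S2 breaks. Within the three-carbon unit, C8-C4 drops to a single bond and C4-C9 rises to a double bond. The sulfur-nitrogen bond, drawn double on the left, is drawn single on the right.

A reaction energy is the difference between the reactant and the product, each at its lowest located minimum; all energies are electronic energies in the gas phase; the geometries come from B3LYP-D3(BJ)/def2-SVP and stay the same at both levels. This step's reaction energy reads -29.1 kcal/mol at B3LYP-D3(BJ)/def2-SVP and -23.1 kcal/mol at ωB97M-V/def2-TZVP; the shift is +6.0 kcal/mol. For this class (70 counted steps), the shift has its median at +6.8 kcal/mol; +5.8 kcal/mol to +8.2 kcal/mol holds eight of ten; among those counted, this step lies inside that span. For a further step in this class, its reaction energy at B3LYP-D3(BJ)/def2-SVP plus 6.8 kcal/mol stands for the one at ωB97M-V/def2-TZVP; 1.4 kcal/mol is the margin (how far that span reaches from its median); what the margin covers is the shift's spread among the counted steps, not the error of either level. Applied to this step, the rule turns -29.1 kcal/mol into -22.3 kcal/mol (plus 6.8 kcal/mol), where ωB97M-V/def2-TZVP gives -23.1 kcal/mol, a gap of 0.8 kcal/mol, inside the margin; the rule aside, 6.0 kcal/mol separates the value at B3LYP-D3(BJ)/def2-SVP from the value at ωB97M-V/def2-TZVP.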